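In `C1C[N+:3]([O-:7])=[CH:8]C1.COC(=O)[C:6](C(F)(F)F)=[O:2]>>COC(=O)[C@@:6]1(C(F)(F)F)[O:7][N:3]2CCC[C@@H:8]2[O:2]1` two bonds have to be made, C8-O2 and O7-C6, and no bond is broken outright: C8-N3 drops to a single bond, and O2-C6 drops to a single bond. The left-hand molecule, `[O-:7][N+:3]1=[CH:8]CCC1`, is a cyclic nitrone: a five-membered ring of N3, C8 and three methylene groups, with a double bond between N3 and C8 and the oxygen O7 on N3. As drawn, N3 carries a formal positive charge and O7 a formal negative one. The second molecule, `COC(=O)[C:6](=[O:2])C(F)(F)F`, is a methyl ester whose carbonyl carbon is joined directly to C6, a ketone carbon with O2 doubly bonded to it. The product, `COC(=O)[C@:6]1(C(F)(F)F)[O:2][C@H:8]2CCC[N:3]2[O:7]1`, is neutral as drawn and bicyclic: two five-membered rings share the bond between N3 and C8.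

As drawn, from left to right, this step is a 1,3-dipolar cycloaddition of a nitrone to a carbonyl group.

Each end of the nitrone unit is joined to one end of the ketone carbonyl group: O7 to C6, and C8 to O2. The new ring runs from O7 through N3, C8, O2 and C6 and back to O7. The other ring of the product is the original ring of the nitrone, with its three methylene groups unchanged. At the reacting atoms the substituents are these. C8 bears one hydrogen and one ring methylene group, and N3 bears the other ring methylene neighbour. C6 bears a trifluoromethyl group and the methyl ester group, and it has no hydrogen. O2 and O7 bear no substituent in the reactants. In terms of neighbours, C8 goes from three to four, as does C6, while O2 and O7 each go from one to two. N3 keeps its three neighbours and loses its formal charge, as O7 does. The carbonyl group of the ester stands unchanged on both sides of the arrow, as do the three fluorines. In the product, C6 and C8 are drawn with a defined configuration. The transition state of this step has the shape exo, with the carbonyl group of the ester s-cis to the reacting O2-C6 double bond.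

At B3LYP-D3(BJ)/def2-SVP in the gas phase: electronic energies, counted from the complex of the two partners; a bond's progress is the share made of its change in Wiberg bond order between the path's two ends. This step's barrier is 8.5 kcal/mol and its reaction energy -5.8 kcal/mol. The saddle point in numbers: C8-O2 1.94 Å (bond order 0.38) and O7-C6 1.73 Å (bond order 0.57). 47%: so far, on the mean, the two forming bonds have come at the saddle point; over 31 steps of the class, computed alike, the median is 47%, and the middle eight tenths run from 44% to 49%: this step lies inside that span. These steps split at their median reaction energy, -6.6 kcal/mol: the more downhill half has its saddle points at a median of 46%, the other half at 47%: within a point of each other: in this class the two halves do not part; this step is of the less downhill half. Beside two other classes computed alike, from the most downhill on, each with its median reaction energy and the median of how far the bonds have come at its saddle points: 144 steps of the kind a reduction of a carbonyl group by a borane (hydride from boron to carbon): -41.0 kcal/mol, 31%; 53 steps of the kind a [2+2] cycloaddition of a ketene with an alkene to a cyclobutanone: -28.4 kcal/mol, 41%; this step's own class, 31 steps: -6.6 kcal/mol, 47%. A next step of this step's class has 3 points to allow for around the class's median: eight of ten or more of its steps keep within that. For steps of this kind the more reliable ωB97M-V/def2-TZVP puts the reaction energy about 7 kcal/mol lower than B3LYP-D3(BJ)/def2-SVP does, which would make it about -13 kcal/mol for this step. At ωB97M-V/def2-TZVP the median reaction energy for this step's class would be about -14 kcal/mol in place of -6.6 kcal/mol.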